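Which bonds have to be made and broken when this amine oxide rearranges, `CC(C)C/[CH:7]=[CH:8]/[CH2:9][N+:2](C)(C)[O-:1]>>CC(C)C[C@H:7]([CH:8]=[CH2:9])[O:1][N:2](C)C`?

C7-O1 has to form and C9-N2 has to break. The step drawn here, read from left to right, is a [2,3]-Meisenheimer rearrangement of an allylic amine oxide. Take the reactant atom by atom. N2 carries a formal positive charge and holds two methyl groups, O1 and the methylene carbon C9. O1 carries the formal negative charge and has N2 as its single partner. C9 is joined to C8, and C8 stands in a double bond to C7, drawn trans. C7 bears one hydrogen and an isobutyl group. The chain of reacting atoms runs O1, N2, C9, C8, C7, so the new bond joins its two ends. In the product, O1 links C7 to N2 and both formal charges are gone. C8-C9 rises to a double bond, which makes a vinyl group with C9 as its methylene end, and C7-C8 drops to a single bond. C7 now carries four different groups: hydrogen, the isobutyl group, the vinyl group and O1. It is drawn with one definite configuration.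

Nothing was optimised in a solvent model: the gas-phase geometries are kept, and the energy in such a model is computed on them as they are; a barrier is counted from the reactant at its lowest located minimum; the barriers told here are electronic energies, all at B3LYP-D3(BJ)/def2-SVP. For this step a barrier of 16.3 kcal/mol in a conductor-like polarizable continuum model of acetonitrile stands beside one of 15.4 kcal/mol in the SMD (solvation model based on density) continuum model of acetonitrile: a change of -0.9 kcal/mol. In the class as counted, 89 steps, eight of ten shifts lie from -1.5 kcal/mol to -0.8 kcal/mol, around a median of -1.0 kcal/mol; this step is one of the counted; it lies within that span. If a further step of this class is in question, the class's rule gives that step's barrier in the SMD model of acetonitrile as the one in the conductor-like model of acetonitrile less 1.0 kcal/mol, the margin being 0.5 kcal/mol, the farthest that the span runs from its median; the margin speaks of the shift alone and leaves open whether either model is right. Worked through for this step, 16.3 kcal/mol less 1.0 kcal/mol equals 15.3 kcal/mol, beside 15.4 kcal/mol computed in the SMD model of acetonitrile; the two lie 0.1 kcal/mol apart, inside the margin; the barrier in the conductor-like model of acetonitrile, left as it is, lies 0.9 kcal/mol from the value computed in the SMD model of acetonitrile. On the same geometries the more reliable ωB97M-V/def2-TZVP puts this step's gas-phase barrier 9.1 kcal/mol higher than B3LYP-D3(BJ)/def2-SVP does.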